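`CO[C:10]1=[CH:7][C@H:1]2[C:4](=O)[O:5][C@@H:8]1[C:3](C)=[C:9]2Br`

What happens to the loss of carbon dioxide from this bridged lactone when the methoxy group on C10 is replaced by a trifluoromethyl group?

Let us begin with the drawings, before any energy comes in. The methoxy member is `CO[C:10]1=[CH:7][C@H:1]2[C:4](=O)[O:5][C@@H:8]1[C:3](C)=[C:9]2Br`, and the trifluoromethyl member is `C[C:3]1=[C:9](Br)[C@@H:1]2[C:4](=O)[O:5][C@H:8]1[C:10](C(F)(F)F)=[CH:7]2`. In both, C1 carries the lactone carbon C4, and C8 carries the ring oxygen O5. C9 bears the bromine and C3 bears the methyl group. The varied group sits on C10, which is double-bonded to C7 and joined directly to C8. The change therefore stands next to a reacting atom, on a carbon that keeps all its ring bonds.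

Drawn for the methoxy member, the reaction is `CO[C:10]1=[CH:7][C@H:1]2[C:4](=O)[O:5][C@@H:8]1[C:3](C)=[C:9]2Br>>CO[c:10]1[cH:7][cH:1][c:9](Br)[c:3](C)[cH:8]1.O=[C:4]=[O:5]`. Two bonds break, C1-C4 and C8-O5. Carbon dioxide leaves, and the six ring carbons end up in a benzene ring.

What would one expect from these structures alone? The forecaster expected the methoxy group to steady the reactant through conjugation with the C7-C10 double bond, and it reasoned that part of this hold would be lost on the way to the product. It thought the trifluoromethyl group would have no such hold, and it expected inductive withdrawal to ease the release of the departing fragment. The forecaster expected the trifluoromethyl member to have the lower barrier, and it guessed a figure for the gap.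

Unless something else is named, an energy here is an electronic energy at ωB97M-V/def2-TZVP on geometries from B3LYP-D3(BJ)/def2-SVP in the gas phase, and a barrier is counted from the reactant at its lowest located minimum. On the direction of the effect, the blind forecast that the trifluoromethyl member would have the lower barrier holds: the barrier in electronic energy above the reactant at its lowest located minimum at ωB97M-V/def2-TZVP//B3LYP-D3(BJ)/def2-SVP in the gas phase for the methoxy member, 23.1 kcal/mol, is higher than that for the trifluoromethyl member, 21.2 kcal/mol. The blind forecast of 1.5 kcal/mol for the gap by which the trifluoromethyl member would lie below the other, both barriers taken in electronic energy above the reactant at its lowest located minimum at ωB97M-V/def2-TZVP//B3LYP-D3(BJ)/def2-SVP in the gas phase, came out 0.4 kcal/mol too small, which counts as a hit. Member against member, the barrier in electronic energy above the reactant at its lowest located minimum at ωB97M-V/def2-TZVP//B3LYP-D3(BJ)/def2-SVP in the gas phase of the methoxy member lies 1.9 kcal/mol above that of the trifluoromethyl member.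

Now let us look inside each transition state. By bond order is meant the Wiberg bond order in the IAO basis, by charge the IAO charge, at B3LYP-D3(BJ)/def2-SVP. The group on C10 stands next to C8. The bond to ask about now is C8-O5. C8-O5 at the transition state of the trifluoromethyl member, 1.92 Å, is shorter than that bond at the transition state of the methoxy member, 1.96 Å. At the other breaking bond, C1-C4 at the transition state of the trifluoromethyl member, 1.77 Å, is longer than that bond at the transition state of the methoxy member, 1.73 Å. Within each member, at the transition state of the methoxy member, C8-O5 is further along than C1-C4, and C8-O5 is further along than C1-C4 at the transition state of the trifluoromethyl member. Along the path, the transition state of the methoxy member is early, and the transition state of the trifluoromethyl member is central.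

As for the charges, the two members are about the same in the charge on C1, the charge on C8, the charge on O5 and the charge on C4, all at the transition state. Where the step ends, the reaction energy in electronic energy between the separate, relaxed molecules of the two sides at ωB97M-V/def2-TZVP//B3LYP-D3(BJ)/def2-SVP in the gas phase for the methoxy member, -41.1 kcal/mol, is higher than that for the trifluoromethyl member, -43.4 kcal/mol. Last, for you to set beside the gap above, the barrier in electronic energy above the reactant at its lowest located minimum at B3LYP-D3(BJ)/def2-SVP in the gas phase for the methoxy member, 17.9 kcal/mol, is higher than that for the trifluoromethyl member, 16.6 kcal/mol.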